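Look at the two partners as drawn. In `c1ccc(C[CH:4]=[CH2:1])cc1`, C1 is a terminal methylene end, and C4 beside it carries a benzyl group. In `FC(F)(F)[C:7](=[O:5])[O:9][OH:2]`, O2 holds H2 and is joined to O9; O9 sits on C7, which bears a trifluoromethyl group and a double bond to O5. Here is the whole step: `c1ccc(C[CH:4]=[CH2:1])cc1.FC(F)(F)[C:7](=[O:5])[O:9][OH:2]>>c1ccc(C[C@H:4]2[CH2:1][O:2]2)cc1.FC(F)(F)[C:7]([OH:5])=[O:9]`.

As drawn, from left to right, this step is an epoxidation of an alkene by a peracid (the Prilezhaev reaction).

You can count the changes straight from the drawing. Three bonds form, C1-O2, C4-O2 and H2-O5, and two break, O2-H2 and O2-O9. The C1-C4 double bond drops to a single bond, C7-O5 drops to a single bond, and O9-C7 rises to a double bond.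

What should you expect from the structures alone? The forecaster expected all five changes to share a single transition state, with no intermediate and a path in one stage. The forecaster reasoned that the trifluoromethyl group would make O2 a much better electrophile and the departing carboxylate a much better leaving group. It thought that the terminal alkene would push the other way, and it expected the balance to give a barrier lower than for a typical peracid. The forecaster judged O2-O9 the weakest bond present, and it expected O2-O9 to change ahead of C1-O2. The forecaster reasoned that the exothermic step and the easy cleavage of O2-O9 would make the transition state early.

Now to the calculation. Here the level is B3LYP-D3(BJ)/def2-SVP in the gas phase, energies are told in electronic energy and a barrier is measured from the complex of the two partners, save where something else is named. By bond order is meant the Wiberg bond order in the IAO basis.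

In how many stages does the path run? The blind forecast that the path would run in one stage holds: the path runs in one stage.

Where does the transition state lie? The transition state is reached at 31% of the stretch of the path in which the bonds change. For the bonds around O2, at 31% of the stretch of the path in which the bonds change, the electronic energy at B3LYP-D3(BJ)/def2-SVP in the gas phase is 15.8 kcal/mol above the complex of the two partners, with C1-O2 at 2.18 Å (bond order 0.28), C4-O2 at 2.10 Å (0.26), H2-O5 at 1.74 Å (0.11), O2-H2 at 1.00 Å (0.75), O2-O9 at 1.80 Å (0.55). As for the place of this saddle point, the blind forecast that the transition state would be early holds: at the transition state the several forming and breaking bonds stand, on average, at 24% of their change in bond order; under 40% counts as early and over 60% as late, so it is early; the per cent of the stretch measures something else, the place on the way.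

How high is the climb? The calculation gives a barrier that comes to 24.4 kcal/mol above the complex of the two partners, in electronic energy at ωB97M-V/def2-TZVP//B3LYP-D3(BJ)/def2-SVP in the gas phase. The path itself has a barrier that comes to 15.8 kcal/mol above the complex of the two partners, in electronic energy at B3LYP-D3(BJ)/def2-SVP in the gas phase. The blind forecast of 12.0 kcal/mol for the barrier in electronic energy above the complex of the two partners at B3LYP-D3(BJ)/def2-SVP in the gas phase turned out 3.8 kcal/mol too low.

Do the bonds change together or one after the other? Along the path O2-H2 lags behind O2-O9. And the two bonds at H2? Along the path H2-O5 and O2-H2 change together. The blind forecast that O2-O9 would change before C1-O2 along the path has the numbers leaning in its favour: the bond orders at the transition state put O2-O9 ahead, though it does not lead by enough on every measure for a firm call.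

Now look at H2 and O5 once more. At 100% of the stretch of the path in which the bonds change, the electronic energy at B3LYP-D3(BJ)/def2-SVP in the gas phase is 38.3 kcal/mol below the complex of the two partners, with C1-O2 at 1.50 Å (bond order 0.91), C4-O2 at 1.50 Å (0.87), H2-O5 at 1.10 Å (0.64), O2-H2 at 1.55 Å (0.20), O2-O9 at 2.40 Å (0.01).

The path goes on beyond the point at 100% of that stretch: the energy there is still 18.9 kcal/mol above the minimum at the product end of the path. The step carries a -57.2 kcal/mol reaction energy between the minima at the two ends of the path, in electronic energy at B3LYP-D3(BJ)/def2-SVP in the gas phase.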